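The forecaster thought of a five-membered ring on seeing `CC(=O)[C:9](C)=[N+:6]=[N-:8].c1cc([C:5]#[CH:4])ccn1>>CC(=O)[C@:9]1(C)[N:6]=[N:8][C:5](c2ccncc2)=[CH:4]1`. As drawn, from left to right, this step is a 1,3-dipolar cycloaddition of a diazo compound to an alkyne. Partner A is `CC(=O)[C:9](C)=[N+:6]=[N-:8]`, which bears N6, N8 and C9, and partner B is `[CH:4]#[C:5]c1ccncc1`, which bears C4 and C5.

The drawing fixes what must happen. Two bonds form, C9-C4 and N8-C5. C9 carries the acetyl group and a methyl group, C5 carries the pyridine ring, and C4 carries only hydrogen. Three things have to be known: how high the climb is, how long each new contact is at the saddle point, and where on the path that saddle point lies. A drawing gives none of these directly, so each needs an argument first and a number afterwards.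

The forecaster reasoned that C9 would be the more nucleophilic end of the dipole. It expected C4 to be the more electrophilic end of the alkyne. The forecaster thought that the pyridine ring on C5 would let that carbon hold developing charge. On this reading C9-C4 should be the shorter contact at the saddle point, and N8-C5 should be the longer one. The forecaster argued that the acetyl group would draw electron density from C9 and would dampen the dipole. It reasoned that the pyridine ring would draw density from the alkyne as well. Both partners would then be somewhat electron-poor, and their pairing would lack strong activation. The forecaster judged the height of the barrier from that pairing. The forecaster assumed that both new bonds would still be long at the saddle point. It expected the alkyne to be only slightly bent, so the transition state should be early.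

Begin with C9-C4: how long is it at the saddle point? The optimised structure has a C9-C4 distance of 2.12 Å at the transition state. The forecast of 2.25 Å for C9-C4 came out 0.13 Å too long, which counts as a hit.

What about the other contact, N8-C5? The same structure has an N8-C5 distance of 2.39 Å. The forecast of 2.55 Å for N8-C5 came out 0.16 Å too long.

What is the yardstick for these two distances? The ring in the product comes with a C9-C4 distance of 1.49 Å at the product end of the path and an N8-C5 distance of 1.44 Å.

A distance is one measure of a bond, and the electrons offer a second one. Here bond orders are Wiberg bond orders in the IAO basis and charges are IAO charges, at B3LYP-D3(BJ)/def2-SVP. The saddle point carries a C9-C4 bond order of 0.35 at the transition state and an N8-C5 bond order of 0.22. What of the bonds inside the diazo group and the alkyne? They stand at a C9-N6 bond order of 1.21, a C4-C5 bond order of 2.47 and an N6-N8 bond order of 2.31. Where does that place the saddle point on the path? C9-C4 stands at 35% of its change in bond order, and N8-C5 stands at 21% of its change in bond order. On average the two forming bonds stand at 28% of their change in bond order. The blind forecast that the transition state would be early holds: the transition state is early.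

Which way has charge moved by this point? Partner A has given up 0.13 e of charge at the transition state, and partner B has taken up 0.13 e of charge at the transition state. Which pairing of frontier orbitals has the narrower gap? The gap from the HOMO of partner A to the LUMO of partner B at B3LYP-D3(BJ)/def2-SVP, 4.8 eV, is smaller than the gap from the HOMO of partner B to the LUMO of partner A at B3LYP-D3(BJ)/def2-SVP, 5.2 eV. Is there an intermediate anywhere on the way? The path runs in one stage.

That leaves the energies, and they need a convention. Here barriers are counted from the separated molecules; unless something else is named they are given in electronic energy, in the gas phase, at ωB97M-V/def2-TZVP//B3LYP-D3(BJ)/def2-SVP. What does it cost to bend each molecule into its shape at the saddle point? Partner A demands 19.2 kcal/mol of electronic energy to distort partner A into its transition-state shape at B3LYP-D3(BJ)/def2-SVP in the gas phase. Partner B demands 9.4 kcal/mol of electronic energy to distort partner B into its transition-state shape at B3LYP-D3(BJ)/def2-SVP in the gas phase. What stands against that cost? The calculation finds an electronic interaction energy of -16.3 kcal/mol between the two distorted partners at the transition state at B3LYP-D3(BJ)/def2-SVP in the gas phase. Where does the path end? Its two sides are separated by a reaction energy of -50.7 kcal/mol in electronic energy between the separate, relaxed molecules of the two sides at ωB97M-V/def2-TZVP//B3LYP-D3(BJ)/def2-SVP in the gas phase.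

Does the surrounding medium matter for the climb? For one continuum treatment, going from the gas phase to a conductor-like polarizable continuum model of acetonitrile at B3LYP-D3(BJ)/def2-SVP, in electronic energy, raises the barrier, counted from the separated molecules, by 1.2 kcal/mol. For another, going from the gas phase to the SMD (solvation model based on density) continuum model of acetonitrile at B3LYP-D3(BJ)/def2-SVP, in electronic energy, moves the barrier, counted from the separated molecules, by 0.4 kcal/mol, which counts as about the same.

How high, finally, is the barrier, and how much does it depend on the method? The barrier in electronic energy above the separated molecules in the gas phase, always with the saddle point and the minima on both sides as optimised at B3LYP-D3(BJ)/def2-SVP, comes to 12.2 kcal/mol at B3LYP-D3(BJ)/def2-SVP, 14.4 kcal/mol at M06-2X/6-31G(d), 11.2 kcal/mol at PBE0-D3(BJ)/def2-SVP, 13.3 kcal/mol at PBE0-D3(BJ)/def2-TZVP and 15.5 kcal/mol at ωB97M-V/def2-TZVP. The blind forecast of 20.0 kcal/mol for the barrier in electronic energy above the separated molecules at ωB97M-V/def2-TZVP//B3LYP-D3(BJ)/def2-SVP in the gas phase came out 4.5 kcal/mol too high.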